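Look at the structures with me, and at nothing else for now. The forecaster thought at once of a carbon substituent that wanders from nitrogen to carbon across three atoms. Here is the reactant, `[H]/N=[C:9](\N)[NH:6][C:5](C)=[C:7](C)C`, and here is the product, `[H]/N=[C:9](\N)[C:7](C)(C)/[C:5](C)=[N:6]/[H]`. What must change? The bond C9-C7 forms and the bond N6-C9 breaks. On the drawing, N6-C5 rises to a double bond. C5-C7 drops to a single bond. The reacting atoms C9, N6, C5 and C7 make up a ring of four atoms at the saddle point.

How did the reasoning go on from there? The forecaster reasoned that a shift through four centres would have no easy pericyclic route, so the climb should be costly. It thought that the two nitrogen groups on C9 could support positive character there, and that N6 could take up negative character once its bond to C9 loosened. The forecaster pictured a tight polarised pair, which it expected to make the climb cheaper than a purely covalent shift would be. It reasoned that the two methyl groups on C7 should keep the climb from being cheap, because the new bond would end at a quaternary carbon. For the geometry, the forecaster expected the breaking bond to be stretched yet still partial, and it expected the forming bond to be the longer of the two, since it would have to reach a carbon that already carries its methyl groups. The forecaster judged the trade of bonds to be roughly balanced, so the saddle point should sit near the middle of the path.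

Now you can turn to the optimised saddle point, which has a single imaginary frequency of 318i cm-1. How long is the new bond there? The geometry has C9-C7 at 1.94 Å at the transition state. The forecast of 2.20 Å for C9-C7 is 0.26 Å longer than the calculated value. And the old bond? It stands as N6-C9 at 1.39 Å at the reactant end of the path, and the saddle point shows N6-C9 at 1.56 Å at the transition state. On this distance, the forecast of 1.90 Å for N6-C9 is 0.34 Å longer than the calculated value.

Lengths are one gauge, and bond orders are another. A word on definitions: charges are IAO charges and bond orders are Wiberg bond orders in the IAO basis, at B3LYP-D3(BJ)/def2-SVP. By that gauge, C9-C7 has covered 55% of the way to its product bond order at the transition state, while N6-C9 has covered 32% of the way to its product bond order. As for the sequence, along the path N6-C9 lags behind C9-C7. Over both bonds, the two forming and breaking bonds have made 43% of their change in bond order on average at the transition state. Where on the path does that place the saddle point? The blind forecast that the transition state would be central holds: this is a central transition state.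

One question is left for you: how high is the climb? The convention comes before the value: energies are given in electronic energy at ωB97M-V/def2-TZVP//B3LYP-D3(BJ)/def2-SVP in the gas phase, unless something else is named, and a barrier is counted from the minimum at the reactant end of the path. The two ends of the path are linked by a -2.9 kcal/mol reaction energy in electronic energy between the minima at the two ends of the path at ωB97M-V/def2-TZVP//B3LYP-D3(BJ)/def2-SVP in the gas phase. Between them the calculation finds a 65.0 kcal/mol barrier in electronic energy above the minimum at the reactant end of the path at ωB97M-V/def2-TZVP//B3LYP-D3(BJ)/def2-SVP in the gas phase. Against that value, the blind forecast of 38.0 kcal/mol for the barrier in electronic energy above the minimum at the reactant end of the path at ωB97M-V/def2-TZVP//B3LYP-D3(BJ)/def2-SVP in the gas phase lies 27.0 kcal/mol under the calculated value.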